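Notes to self, one saddle point and its many barriers. Start from the drawing: `C[Si](C)(C)O[C:6]([CH:8]=[CH2:5])=[CH2:2].N#C[C:1]#[CH:3]>>C[Si](C)(C)O[C:6]1=[CH:8][CH2:5][CH:3]=[C:1](C#N)[CH2:2]1`. The trimethylsiloxy group sits on C6, next to the methylene end C2, and C6 also carries the vinyl unit C8 and C5. On the alkyne, the cyano group sits on C1, while C3 bears a hydrogen. Two bonds must form, C5-C3 and C2-C1, and a ring of six carbons closes. C2 stands between the siloxy carbon and the cyano carbon in that ring.

As drawn, from left to right, this step is a Diels-Alder reaction with an alkyne as the dienophile.

The forecaster reasoned that the siloxy group would raise the diene's occupied frontier orbital and put its largest coefficient on C2. It reasoned that the cyano group would lower the alkyne's empty orbital and put its largest coefficient on C3. The forecaster concluded that joining C2 to C1 was the less favourable orientation. The forecaster assumed that both partners were activated, so the barrier should stay under that of an unactivated pairing. The forecaster argued that two pi bonds would be traded for two sigma bonds, and it expected an exothermic step.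

The setting, unless another is named: electronic energy, ωB97M-V/def2-TZVP//B3LYP-D3(BJ)/def2-SVP, the gas phase, with a barrier measured from the separated molecules.

The calculation places the saddle point at a barrier of 19.5 kcal/mol above the separated molecules, in electronic energy at ωB97M-V/def2-TZVP//B3LYP-D3(BJ)/def2-SVP in the gas phase. The blind forecast of 21.0 kcal/mol for the barrier in electronic energy above the separated molecules at ωB97M-V/def2-TZVP//B3LYP-D3(BJ)/def2-SVP in the gas phase came out 1.5 kcal/mol too high, which counts as a hit.

Now the kinds of energy, one at a time. The first correction to the bare number gives a barrier of 20.6 kcal/mol above the separated molecules, in electronic energy with zero-point energy at ωB97M-V/def2-TZVP//B3LYP-D3(BJ)/def2-SVP in the gas phase. The enthalpy of activation is the heat content of the transition state minus that of the starting molecules, taken at constant pressure. On that footing the step has a barrier of 19.7 kcal/mol above the separated molecules, in enthalpy at ωB97M-V/def2-TZVP//B3LYP-D3(BJ)/def2-SVP in the gas phase. The barrier, counted from the separated molecules, moves by 0.2 kcal/mol when enthalpy takes the place of electronic energy at B3LYP-D3(BJ)/def2-SVP in the gas phase: the two values count as about the same.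

Free energy is the next kind, and here the step has a barrier of 32.6 kcal/mol above the separated molecules, in free energy (harmonic, 1 atm) at ωB97M-V/def2-TZVP//B3LYP-D3(BJ)/def2-SVP in the gas phase. The barrier, counted from the separated molecules, rises by 13.1 kcal/mol when free energy (harmonic, 1 atm) takes the place of electronic energy at B3LYP-D3(BJ)/def2-SVP in the gas phase. Treating the low modes differently gives a barrier of 32.8 kcal/mol above the separated molecules, in free energy (low modes after Grimme, 1 atm) at ωB97M-V/def2-TZVP//B3LYP-D3(BJ)/def2-SVP in the gas phase. Changing the standard state gives a barrier of 30.7 kcal/mol above the separated molecules, in free energy (harmonic, 1 M) at ωB97M-V/def2-TZVP//B3LYP-D3(BJ)/def2-SVP in the gas phase. With both changes in place the figure is a barrier of 30.9 kcal/mol above the separated molecules, in free energy (low modes after Grimme, 1 M) at ωB97M-V/def2-TZVP//B3LYP-D3(BJ)/def2-SVP in the gas phase.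

Next question: where does the count start? Two molecules can first settle into a complex, and that minimum is a second zero. From there the calculation has a barrier of 19.6 kcal/mol above the complex of the two partners, in electronic energy at ωB97M-V/def2-TZVP//B3LYP-D3(BJ)/def2-SVP in the gas phase. The same zero carries a barrier of 23.5 kcal/mol above the complex of the two partners, in free energy (harmonic, 1 atm) at ωB97M-V/def2-TZVP//B3LYP-D3(BJ)/def2-SVP in the gas phase. Counted from the complex of the two partners the barrier in electronic energy at B3LYP-D3(BJ)/def2-SVP in the gas phase is 1.5 kcal/mol higher than counted from the separated molecules. The depth of the complex is no sharp number here: in a double-zeta basis close partners borrow each other's basis functions, and that lowers both the complex and the transition state by a few kcal/mol against the separated molecules.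

Last, where the step leads. The path ends with a reaction energy that comes to -67.3 kcal/mol between the minima at the two ends of the path, in electronic energy at ωB97M-V/def2-TZVP//B3LYP-D3(BJ)/def2-SVP in the gas phase. The geometry level has a reaction energy that comes to -65.8 kcal/mol between the minima at the two ends of the path, in electronic energy at B3LYP-D3(BJ)/def2-SVP in the gas phase. The full step has a reaction energy that comes to -68.4 kcal/mol between the separate, relaxed molecules of the two sides, in electronic energy at ωB97M-V/def2-TZVP//B3LYP-D3(BJ)/def2-SVP in the gas phase. As for the energy of the whole step, the blind forecast of -50.0 kcal/mol for the reaction energy in electronic energy between the separate, relaxed molecules of the two sides at ωB97M-V/def2-TZVP//B3LYP-D3(BJ)/def2-SVP in the gas phase came out 18.4 kcal/mol too high.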